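Bonds first, with the whole step in view: `[Rh+2:4]<-1<-2<-3<-4(<-[n:1]5nc6C(C)(C)OC(C)(c6nc5-c5nccc(C(C)(C)C)[cH:3]5)C)([O:6]C(=[O:2])C(C)(C)C)<-[c]5([c]4(C)[c]3(C)[c]2(C)[c-]51C)C>>[Rh+2:4]1<-2<-3<-4<-5(<-[c]6(C)[c-]5([c]4(C)[c]2(C)[c]63C)C)(<-[n:1]2nc3C(C)(OC(C)(c3nc2-c2[c:3]1c(ccn2)C(C)(C)C)C)C)<-[O:6]=C([OH:2])C(C)(C)C` In the drawing Rh4-C3 and H3-O2 form while C3-H3 breaks. As drawn, the step is a metalation of an aromatic carbon by rhodium, with the proton passed to a bound carboxylate. Now for where the numbers in these notes come from. A neural network potential named OrbMol v2 yielded the energies and coordinates. Back to the drawing, and to the metal. The ligands of Rh4 at the start include pentamethylcyclopentadienyl and pivalate. The pivalate sits on Rh4 through O6, and its other oxygen, O2, stands free. Rh4 also holds N1, a nitrogen of a triazine ring, which is a six-membered ring with three nitrogens. That ring is fused to a five-membered ring carrying an oxygen and four methyl groups. The ring carbon next to N1 carries a pyridine. C3 belongs to this pyridine, between the carbon attached to the triazine and the carbon bearing a tert-butyl group, and H3 sits on C3. The pyridine nitrogen stays off the metal in both drawings.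

After the step, Rh4, N1, C3 and the carbons linking them make a five-membered ring. The carboxylate has become pivalic acid, with the former H3 on O2, and the acid still sits on Rh4 through O6.

The drawing leaves some things open. How far is C3 from Rh4 before anything moves? Where is H3 at the transition state, and along what angle does it cross? Does the Rh4-O6 bond loosen on the way? How does the new ring take shape around the metal?

At the start C3 touches Rh4, a contact that is not drawn. Before the step Rh4-C3 is 2.61 Å, at the transition state 2.27 Å, after the step 2.11 Å. Before the step C3-H3 is 1.08 Å, at the saddle point 1.37 Å. H3-O2 is 1.27 Å at the saddle point and 0.99 Å after the step. The angle C3-H3-O2 is 169° in the transition structure. Rh4-O6 moves from 2.05 Å through 2.10 Å at the saddle to 2.16 Å. The angle N1-Rh4-C3 is 76° in the transition state and 79° after the step, and at the saddle point the angle O6-Rh4-C3 comes to 98°.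

Now the energies, starting with what goes into them. The system holds one positive charge, and the counterion was left out. OrbMol v2 aims to copy ωB97M-V/def2-TZVPD, and a small network taught at this level on similar steps corrected the electronic energies. Zero-point energy is left out of the electronic energies, while a hydrogen moves in this step. The zero is the first minimum, with gas-phase electronic energy. The step climbs to a saddle point 11.7 kcal/mol above the start. One initial conformer underlies the barrier. The barrier starts from the form with a free carboxylate arm, not from the chelate. End minus start comes to 0.7 kcal/mol, and the two count as level. This is a single step of the cycle, from a complex treated as formed.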